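`COC(=O)C[C:9](=[O:7])[CH:8]=[C:5]=[O:4].[CH:3]#[CH:10]`

Before you reason about anything, look at what sits on the reacting atoms. C9 is a ketone carbon: it carries O7 and a side chain of one methylene group ending in the methyl ester. Next to it stands C8, which bears one hydrogen and links C9 to C5. C5 is the central ketene carbon, with O4 double-bonded to it. On the other partner, C3 and C10 carry one hydrogen each and are joined by a triple bond. Here is the step as drawn: `COC(=O)C[C:9](=[O:7])[CH:8]=[C:5]=[O:4].[CH:3]#[CH:10]>>COC(=O)C[c:9]1[o:7][cH:3][cH:10][c:5](=[O:4])[cH:8]1`.

The step drawn here, read from left to right, is a [4+2] cycloaddition of an alpha-oxoketene with an alkyne to a 4H-pyran-4-one.

Which bonds must form? O7-C3 and C5-C10 are the two new bonds, and they close the ring. The drawn product has a six-membered ring. C5 keeps O4 there as a ring carbonyl.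

What would you forecast from these structures? The forecaster reasoned that C5 would be strongly electrophilic and that O7 would be a lone-pair site facing a barely polarised alkyne carbon. It expected the alkyne to donate into C5, so C5-C10 should change before O7-C3. It reasoned that O7-C3 would complete only on the downhill side, which would give one transition state with the bonds forming in two distinct stages. The forecaster reasoned that acetylene would steer neither end and that both partners would have to distort, and it guessed a barrier from that. The transition state should sit at the midpoint of the path.

Now to the calculation, where energies are given in electronic energy at B3LYP-D3(BJ)/def2-SVP in the gas phase, unless something else is named, and a barrier is counted from the complex of the two partners. Also, by bond order is meant the Wiberg bond order in the IAO basis, by charge the IAO charge.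

Put your eye on O7-C3 and C5-C10: 26% into the stretch of the path in which the bonds change, the electronic energy at B3LYP-D3(BJ)/def2-SVP in the gas phase stands at 20.2 kcal/mol above the complex of the two partners; O7-C3 is 2.22 Å long (bond order 0.15), C5-C10 is 2.17 Å long (0.25).

Where does the transition state lie? The transition state lies at 32% of the stretch of the path in which the bonds change. The blind forecast that the transition state would be central does not hold: the two forming bonds have made 24% of their change in bond order at the transition state, on average: by that measure (under 40% early, over 60% late) it is early; where it lies on the way, in per cent of the stretch, is another measure.

How high is it? The calculation gives a barrier of 26.2 kcal/mol in electronic energy above the complex of the two partners at ωB97M-V/def2-TZVP//B3LYP-D3(BJ)/def2-SVP in the gas phase. Along the path itself it comes to a barrier of 20.7 kcal/mol in electronic energy above the complex of the two partners at B3LYP-D3(BJ)/def2-SVP in the gas phase. The blind forecast of 27.0 kcal/mol for the barrier in electronic energy above the complex of the two partners at B3LYP-D3(BJ)/def2-SVP in the gas phase came out 6.3 kcal/mol too high.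

Do the two new bonds change together or one after the other? The blind forecast that C5-C10 would change before O7-C3 along the path has the numbers leaning in its favour: they put C5-C10 ahead, though not by enough on every measure for a firm call. As for the shape of the path, the forecast that the path would run in two stages does not hold: along the path the bonds change in one stage.

Return to O7-C3 and C5-C10 at a further point: 99% into the stretch of the path in which the bonds change, the electronic energy at B3LYP-D3(BJ)/def2-SVP in the gas phase stands at 43.7 kcal/mol below the complex of the two partners; O7-C3 is 1.46 Å long (bond order 1.01), C5-C10 is 1.51 Å long (1.02).

The point at 99% of that stretch is not the path's end: its energy stands 12.6 kcal/mol above the minimum at the product end of the path. The whole step has a -56.3 kcal/mol reaction energy in electronic energy between the minima at the two ends of the path at B3LYP-D3(BJ)/def2-SVP in the gas phase.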